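`C[C:1](C)=[N:4]/[C:7](N)=[C:3](\C)O`

Reading this as a synthetic chemist, I look at the substituents first. C1 carries two methyl groups and is doubly bonded to N4. N4 is joined to C7, and C7 carries an amino group and is doubly bonded to C3. C3 carries a methyl group and a hydroxy group. Written out with those labels, the reaction is `C[C:1](C)=[N:4]/[C:7](N)=[C:3](\C)O>>C[C:1]1(C)[N:4]=[C:7](N)[C:3]1(C)O`.

On the left the chain is open, and on the right it is shut. No hydrogen moves and no atom leaves. C3-C1 forms as a new bond. C7-C3 drops to a single bond. C7-N4 rises to a double bond. C1-N4 drops to a single bond. The product as drawn has a four-membered ring, with the amino group still on C7 and the hydroxy group still on C3. Both methyl groups stay on C1, and the new bond joins that carbon to the one bearing the hydroxy group.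

What should one make of this from the drawing alone? The forecaster pictured C1 and C3 rotating in the same sense until they could reach each other. The forecaster reasoned that the double bonds would reorganize in concert with the one new single bond, so the path should run in one stage with no intermediate. The forecaster argued, mistakenly, that the amino and hydroxy groups would push electrons along the chain toward N4 (in the open chain the amino group donates to C3 and the hydroxy group to C7), and that this should stabilize the open form. From that premise it reasoned that closing the ring would give up that stabilization, and it expected the product to lie above the reactant. The forecaster thought the amino group on C7 would help the new double bond to N4 but would not change the barrier greatly. A costly product of this kind should have a late transition state, with the ring already close to formed. The forecaster concluded that the ring size and the cost of the product should fix the height of the barrier.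

Three things can be asked of the calculation: how high is the climb, where does its top sit, and does the path stop anywhere on the way? Now to the path itself, from the reactant end. What follows is electronic energy at B3LYP-D3(BJ)/def2-SVP in the gas phase wherever nothing else is named, with each barrier counted from the minimum at the reactant end of the path. The bond orders are of Wiberg's kind, in the IAO basis and the charges are IAO charges.

Where does the transition state lie? The transition state comes at 45% of the stretch of the path in which the bonds change. What there is to look at in the molecule at that spot is the gap between the two ends of the chain: at 45% of the stretch of the path in which the bonds change the electronic energy at B3LYP-D3(BJ)/def2-SVP in the gas phase is 34.4 kcal/mol above the minimum at the reactant end of the path, with C3-C1 at 2.23 Å (bond order 0.42). For the climb itself the calculation gives a barrier of 34.4 kcal/mol in electronic energy above the minimum at the reactant end of the path at B3LYP-D3(BJ)/def2-SVP in the gas phase. Beside it stands a barrier of 33.6 kcal/mol in electronic energy above the minimum at the reactant end of the path at ωB97M-V/def2-TZVP//B3LYP-D3(BJ)/def2-SVP in the gas phase. On the height of the climb, the blind forecast of 39.0 kcal/mol for the barrier in electronic energy above the minimum at the reactant end of the path at B3LYP-D3(BJ)/def2-SVP in the gas phase lies 4.6 kcal/mol over the calculated value. Turning to the position along the path, the blind forecast that the transition state would be late does not hold: judged by how far the bond changes have come, the transition state is central. The forecast that the path would run in one stage holds: the path runs in one stage.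

The same contact is worth reading once more beyond the barrier: at 97% of the stretch of the path in which the bonds change the electronic energy at B3LYP-D3(BJ)/def2-SVP in the gas phase is 13.8 kcal/mol above the minimum at the reactant end of the path, with C3-C1 at 1.68 Å (bond order 0.86). At 97% of that stretch the path is not yet at its end: the energy there lies 9.1 kcal/mol above the minimum at the product end of the path. The step carries a 4.7 kcal/mol reaction energy in electronic energy between the minima at the two ends of the path at B3LYP-D3(BJ)/def2-SVP in the gas phase.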